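`C/[C-:6]=C(\O)[N+:5](C)(C)[CH3:4]`

With C4-C6 to be made and C4-N5 to be broken in `C/[C-:6]=C(\O)[N+:5](C)(C)[CH3:4]>>C[C:6](=C(O)[N:5](C)C)[CH3:4]`, how high is the barrier of this step? A carbon-carbon bond forms and a carbon-nitrogen bond breaks: this step and the other members of its class, steps that start from one molecule, taken from a public data set and computed anew, share this pattern of bonds. The sorting looks at the changing bonds and at which of them share an atom, at nothing beyond in the molecule; the members hold up to 10 non-hydrogen atoms.

The reactant is one neutral molecule that carries two formal charges, a negative one on C6 and a positive one on N5. C6 has no hydrogen: it holds one methyl group and a double bond to an unlabelled carbon. That unlabelled carbon carries a hydroxyl group and N5, so one atom links the two charged centres. N5 has four bonds to carbon, three of them to methyl groups, among them C4, and the fourth to the unlabelled carbon. C4 is a methyl carbon with three hydrogens, and C4-N5 is its one bond to a non-hydrogen atom. C4 and C6 share no bond in the reactant, and the shortest route between them runs over three bonds, through N5 and the unlabelled carbon. The step carries the methyl group C4 from N5 to C6. In the product, the new bond C4-C6 gives C6 a second methyl group and leaves it with no formal charge, while N5 is a neutral nitrogen with three bonds to carbon, two of them to methyl groups.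

Both barriers are electronic energies in the gas phase, counted from the minimum at the reactant end of the path, on geometries from B3LYP-D3(BJ)/def2-SVP. 33.1 kcal/mol at B3LYP-D3(BJ)/def2-SVP, 40.4 kcal/mol at ωB97M-V/def2-TZVP: this step's barrier moves by +7.3 kcal/mol between the two. For that change the class's median is +0.3 kcal/mol over 155 steps computed alike; eight of ten lie between -5.1 kcal/mol and +6.3 kcal/mol; this step lies over the upper end of that span. In the median the class hardly moves, by +0.3 kcal/mol: what matters is the allowance; what carries over to a next step computed alike is the barrier at B3LYP-D3(BJ)/def2-SVP plus the class's median, with an allowance of 6.0 kcal/mol, as an estimate of the barrier at ωB97M-V/def2-TZVP: it held in eight of ten or more of these steps. This step's own barriers, 33.1 kcal/mol at B3LYP-D3(BJ)/def2-SVP and 40.4 kcal/mol at ωB97M-V/def2-TZVP, differ by 7.3 kcal/mol; adding the median gives 33.4 kcal/mol and leaves 7.0 kcal/mol: outside the allowance. The 155 steps counted include this step.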